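In `[CH2:1]=[N+:9](C)[N-:4]C(C)=O` the acetyl group sits on N4, which bears the formal negative charge; its neighbour N9 carries a methyl group and the formal positive charge, and N9 is double-bonded to the methylene end C1. In the other molecule, `[CH:5]#[C:7]C1OCCO1`, C7 bears the dioxolane ring and C5 carries a hydrogen. The step as drawn joins them: `CC(=O)[N-:4][N+:9](C)=[CH2:1].C1COC([C:7]#[CH:5])O1>>CC(=O)[N:4]1[N:9](C)[CH2:1][C:7](C2OCCO2)=[CH:5]1`. As drawn, from left to right, this step is a 1,3-dipolar cycloaddition of an azomethine imine to an alkyne. C1-C7 and N4-C5 form, C1-N9 drops to a single bond, and C7-C5 stands as a double bond in the product.

From the structures one would expect the acetyl group on N4 to spread the negative charge of the dipole and to stabilise the reactant. The forecaster reasoned that this spread would leave the nitrogen end less nucleophilic and raise the barrier somewhat. It expected the bending of the linear alkyne and the loss of entropy to raise the barrier further. The forecaster expected an exothermic step with two sigma bonds replacing two pi bonds and the charge-separated dipole quenched. It expected the lost stabilisation of the amide anion to temper that release somewhat.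

The level is ωB97M-V/def2-TZVP//B3LYP-D3(BJ)/def2-SVP in the gas phase, the energies are given in electronic energy and a barrier is counted from the complex of the two partners, unless something else is named. The calculation gives a 12.6 kcal/mol barrier at ωB97M-V/def2-TZVP//B3LYP-D3(BJ)/def2-SVP in the gas phase, in electronic energy, above the complex of the two partners. The blind forecast of 16.0 kcal/mol for the barrier in electronic energy above the complex of the two partners at ωB97M-V/def2-TZVP//B3LYP-D3(BJ)/def2-SVP in the gas phase lies 3.4 kcal/mol over the calculated value.

The same saddle point can be quoted in other kinds of energy. Zero-point energy brings a 13.0 kcal/mol barrier at ωB97M-V/def2-TZVP//B3LYP-D3(BJ)/def2-SVP in the gas phase, in electronic energy with zero-point energy, above the complex of the two partners. Enthalpy yields an 11.9 kcal/mol barrier at ωB97M-V/def2-TZVP//B3LYP-D3(BJ)/def2-SVP in the gas phase, in enthalpy, above the complex of the two partners. With free energy comes a 16.1 kcal/mol barrier at ωB97M-V/def2-TZVP//B3LYP-D3(BJ)/def2-SVP in the gas phase, in free energy (harmonic, 1 atm), above the complex of the two partners. Handling the low modes differently yields a 14.5 kcal/mol barrier at ωB97M-V/def2-TZVP//B3LYP-D3(BJ)/def2-SVP in the gas phase, in free energy (low modes after Grimme, 1 atm), above the complex of the two partners. The standard state of a free energy for dissolved species is the reference concentration at which each species is taken to have its free energy. On that reference, the harmonic treatment stands at a 16.1 kcal/mol barrier at ωB97M-V/def2-TZVP//B3LYP-D3(BJ)/def2-SVP in the gas phase, in free energy (harmonic, 1 M), above the complex of the two partners. The low-mode treatment stands at a 14.5 kcal/mol barrier at ωB97M-V/def2-TZVP//B3LYP-D3(BJ)/def2-SVP in the gas phase, in free energy (low modes after Grimme, 1 M), above the complex of the two partners.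

The level of theory is the next thing to vary. Keeping the structures of the saddle point and of the minima on both sides as B3LYP-D3(BJ)/def2-SVP gave them, the barrier in electronic energy above the complex of the two partners in the gas phase is 9.1 kcal/mol at B3LYP-D3(BJ)/def2-SVP, 11.1 kcal/mol at B3LYP/6-31G(d), 9.1 kcal/mol at PBE0-D3(BJ)/def2-TZVP and 12.6 kcal/mol at ωB97M-V/def2-TZVP. Taking the geometry's own level as the reference, from B3LYP-D3(BJ)/def2-SVP to B3LYP/6-31G(d)//B3LYP-D3(BJ)/def2-SVP the barrier, counted from the complex of the two partners, rises by 2.0 kcal/mol; both barriers are in electronic energy in the gas phase. In the second comparison, from B3LYP-D3(BJ)/def2-SVP to PBE0-D3(BJ)/def2-TZVP//B3LYP-D3(BJ)/def2-SVP the barrier, counted from the complex of the two partners, moves by 0.0 kcal/mol: the two values count as about the same; both barriers are in electronic energy in the gas phase.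

Solvent enters last. The barrier, counted from the complex of the two partners, rises by 1.3 kcal/mol on the way from the gas phase into a conductor-like polarizable continuum model of acetonitrile, at B3LYP-D3(BJ)/def2-SVP, in electronic energy. With the other continuum treatment of that solvent, the barrier, counted from the complex of the two partners, rises by 1.1 kcal/mol on the way from the gas phase into the SMD (solvation model based on density) continuum model of acetonitrile, at B3LYP-D3(BJ)/def2-SVP, in electronic energy. Turning to the second solvent, the barrier, counted from the complex of the two partners, moves by 0.7 kcal/mol on the way from the gas phase into a conductor-like polarizable continuum model of toluene, at B3LYP-D3(BJ)/def2-SVP, in electronic energy: the two values count as about the same. In the remaining case, the barrier, counted from the complex of the two partners, moves by 0.5 kcal/mol on the way from the gas phase into the SMD (solvation model based on density) continuum model of toluene, at B3LYP-D3(BJ)/def2-SVP, in electronic energy: the two values count as about the same.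

The step closes with a -62.5 kcal/mol reaction energy at ωB97M-V/def2-TZVP//B3LYP-D3(BJ)/def2-SVP in the gas phase, in electronic energy, between the minima at the two ends of the path. The geometry's own level assigns it a -62.8 kcal/mol reaction energy at B3LYP-D3(BJ)/def2-SVP in the gas phase, in electronic energy, between the minima at the two ends of the path. The blind forecast of -46.0 kcal/mol for the reaction energy in electronic energy between the minima at the two ends of the path at ωB97M-V/def2-TZVP//B3LYP-D3(BJ)/def2-SVP in the gas phase lies 16.5 kcal/mol over the calculated value.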